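Which bonds change in this step, and what sits at its reacting atoms? In `CO[B:3](OC)[CH2:4]/[CH:1]=[CH:8]/Cl`, the boron atom B3 carries two methoxy groups and the methylene carbon C4; C4 is joined to C1, and C1 is double-bonded to C8, which bears a chlorine atom and a hydrogen. Across that double bond, C4 and the chlorine are drawn trans. In `c1csc([CH:5]=[O:9])c1`, the aldehyde carbon C5 bears a hydrogen and a thiophene ring, bonded through the ring carbon next to sulfur, and is double-bonded to O9. The product is `CO[B:3](OC)[O:9][C@H:5](c1cccs1)[C@H:8](Cl)[CH:1]=[CH2:4]`. The step drawn here, read from left to right, is an allylboration of an aldehyde.

C8-C5 forms between the chlorine-bearing end of the allyl chain and the aldehyde carbon, and B3-O9 forms between boron and the aldehyde oxygen. C4-B3 breaks, and boron passes from C4 to O9. C8-C1 drops to a single bond, C1-C4 rises to a double bond, and O9-C5 drops to a single bond. At the saddle point the six atoms B3, O9, C5, C8, C1 and C4 form a ring, in a chair. In the product, B3 is bonded to three oxygen atoms, and C4 is the methylene end of a vinyl group on C8. C5 and C8 are stereocentres in the product, each drawn with a defined configuration.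

As its zero a barrier has the separated molecules; no structure was relaxed in a solvent model: each such model acts on the gas-phase geometries as they are; the barriers told here are electronic energies, all at B3LYP-D3(BJ)/def2-SVP. The barrier of this step is 2.6 kcal/mol in the gas phase, 4.0 kcal/mol in a conductor-like polarizable continuum model of toluene; the shift with the change of medium is +1.4 kcal/mol. In the class as counted, 56 steps, the barrier shifts by a median of +0.7 kcal/mol, in eight of ten steps by +0.4 kcal/mol to +1.3 kcal/mol; this step is one of the counted; it lies above that span. Turning to a further step of this class, its barrier in the gas phase plus 0.7 kcal/mol stands for the one in the conductor-like model of toluene, the margin being 0.6 kcal/mol, the span's greatest distance from the median; such a margin leaves the continuum model's own error aside; more than half of the median shift is margin here (0.6 kcal/mol of 0.7 kcal/mol): the direction carries to a further step, the size much less so. On the present step 2.6 kcal/mol plus 0.7 kcal/mol comes out at 3.3 kcal/mol, and the calculation in the conductor-like model of toluene has 4.0 kcal/mol, so that 0.7 kcal/mol lies between the two, outside the margin; had nothing been added, 1.4 kcal/mol would lie between the two. B3LYP-D3(BJ)/def2-SVP puts this step's gas-phase barrier too low: on the same geometries ωB97M-V/def2-TZVP gives 11.3 kcal/mol.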